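`[BH3-:9][NH3+:1].C[C:5](C)=[N:6]c1ccncc1>>[BH2:9][NH2:1].C[CH:5](C)[NH:6]c1ccncc1`

`[BH3-:9][NH3+:1].COC(=O)C[N:6]=[C:5](C)C>>[BH2:9][NH2:1].COC(=O)C[NH:6][CH:5](C)C`

Each of the two reactions drawn here, read from left to right, is a transfer of two hydrogens from an amine borane to an imine.

The 4-pyridyl member and the (methoxycarbonyl)methyl member start from the same amine borane, in which B9 and N1 are joined by a single bond. B9 carries a formal negative charge and three hydrogens, H9 among them; N1 carries a formal positive charge and three hydrogens, H1 among them. Each imine has a double bond C5-N6, and C5 bears two methyl groups. In both reactions, H1-N1 breaks and H1-N6 forms, so H1 passes from nitrogen to nitrogen. B9-H9 breaks and H9-C5 forms, so H9 passes from boron to carbon. C5-N6 drops to a single bond. The changed group stands on N6, an atom that gains a bond to the former H1. In the 4-pyridyl member, N6 is bonded directly to a carbon of a six-membered ring, opposite the ring nitrogen. In the (methoxycarbonyl)methyl member, N6 is bonded to a methylene carbon, which carries a methyl ester. One product of each reaction is the uncharged boron-nitrogen molecule, with two hydrogens on B9 and two on N1. The other is a secondary amine: N6 bears the former H1, the changed group and C5, while C5 bears the former H9 and both methyl groups.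

The numbers compared are electronic energies in the gas phase; the energies at both levels rest on the geometries optimised at B3LYP-D3(BJ)/def2-SVP; both members' barriers are counted from the separated molecules; two barriers that lie 1.0 kcal/mol or less apart count as too close to call.

The 4-pyridyl member comes to a barrier of 12.5 kcal/mol at M06-2X/def2-TZVP, the (methoxycarbonyl)methyl member to one of 9.0 kcal/mol: the (methoxycarbonyl)methyl member has the lower one, by 3.5 kcal/mol.

At ωB97M-V/def2-TZVP the calculation gives 14.5 kcal/mol for the 4-pyridyl member and 10.8 kcal/mol for the (methoxycarbonyl)methyl member: the two lie 3.7 kcal/mol apart, and the (methoxycarbonyl)methyl member has the lower barrier.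

The change from M06-2X/def2-TZVP to ωB97M-V/def2-TZVP moves the 4-pyridyl member's barrier by +2.0 kcal/mol and the (methoxycarbonyl)methyl member's by +1.8 kcal/mol: the gap (the (methoxycarbonyl)methyl member's barrier less the 4-pyridyl member's) goes from -3.5 kcal/mol to -3.7 kcal/mol and so moves by 0.2 kcal/mol.

Over 148 counted pairs, made of 122 reactions of this class, a gap moves by 0.3 kcal/mol in the median where a barrier moves by 1.8 kcal/mol (sizes alone), and by 0.6 kcal/mol or less in eight pairs of ten; where the gap is called at M06-2X/def2-TZVP, in 90 pairs, the order holds at ωB97M-V/def2-TZVP in 80, turns in none and is too close to call in 10; the count holds this pair too.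

For a further pair of this class, the gap at ωB97M-V/def2-TZVP is usually found within 0.6 kcal/mol of the gap at M06-2X/def2-TZVP; the barriers themselves move at least twice as far: 1.8 kcal/mol in the median against 0.3 kcal/mol; these numbers are on the change of level alone, not on how true either level is.

The gap of this pair moves by 0.2 kcal/mol, which lies within the 0.6 kcal/mol of eight in ten; the (methoxycarbonyl)methyl member has the lower barrier at M06-2X/def2-TZVP and at ωB97M-V/def2-TZVP alike: the order holds.

How often such an estimate holds was counted on some computed cases of the class; for further cases it may hold less often.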